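`C1CC[CH:7]=[N+:9]([O-:2])C1.CS[C:3]#[C:4]C>>CS[C:3]1=[C:4](C)[C@H:7]2CCCC[N:9]2[O:2]1`

`C1CC[CH:7]=[N+:9]([O-:2])C1.CC[C:3]#[C:4]C>>CC[C:3]1=[C:4](C)[C@@H:7]2CCCC[N:9]2[O:2]1`

The two reactions shown share their class: either one, taken from left to right as drawn, is a 1,3-dipolar cycloaddition of a nitrone to an alkyne.

The single change between the two structures is the group on C3: a methylthio group, bound through its sulfur atom, in the methylthio member, and an ethyl group, bound through its methylene carbon, in the ethyl member. On the left-hand side of each reaction stand two separate molecules. One is the nitrone, a six-membered ring in which C7 is double-bonded to a positively charged N9, and N9 carries a negatively charged O2. The other is the alkyne, with a triple bond between C3 and C4. On the right-hand side stands one uncharged molecule of two fused rings: the six-membered ring and a new five-membered ring of O2, C3, C4, C7 and N9, which share the C7-N9 bond. Two bonds form, C7-C4 and O2-C3. C7-N9 drops to a single bond, and C4-C3 drops to a double bond. The changed group sits directly on C3, an atom whose bonds change, on both sides of the reaction. On the left C3 is an alkyne carbon; on the right it is a ring atom bound to O2.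

A difference of 1.0 kcal/mol or less is too close to call; above that, the lower reaction energy is the more negative or less positive one; at neither level is a structure relaxed again: reactants and products stand as optimised at B3LYP-D3(BJ)/def2-SVP; the reaction energies compared are electronic ones, for the gas phase; a reaction energy is, for both members, the difference between the separate, relaxed molecules of the two sides, left-hand side subtracted from right-hand side.

At M06-2X/def2-TZVP the reaction energy of the methylthio member is -45.0 kcal/mol and that of the ethyl member -43.7 kcal/mol; the difference comes to 1.3 kcal/mol, and the lower value belongs to the methylthio member.

For the reaction energy at ωB97M-V/def2-TZVP the calculation returns -48.7 kcal/mol for the methylthio member and -47.5 kcal/mol for the ethyl member; the difference comes to 1.2 kcal/mol, and the lower value belongs to the methylthio member.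

On paper, the ethyl member's reaction forwards and the methylthio member's backwards add up to an exchange, whose energy is the ethyl member's reaction energy less the methylthio member's.

The methylthio member's reaction energy shifts by -3.7 kcal/mol between M06-2X/def2-TZVP and ωB97M-V/def2-TZVP; the ethyl member's shifts by -3.8 kcal/mol; with its sign, the difference is +1.3 kcal/mol before and +1.2 kcal/mol after the change, 0.1 kcal/mol apart.

Within the class (474 counted pairs from 451 reactions), by size, reaction energies shift by 2.8 kcal/mol in the median and differences change by 0.3 kcal/mol; eight in ten differences change by no more than 0.6 kcal/mol; a lower member is named at M06-2X/def2-TZVP in 319 pairs; at ωB97M-V/def2-TZVP that member stays lower in 298, gives way in none, and the call is too close in 21; the pairs counted for the class include this pair.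

In the case of one more pair from this class, the difference at ωB97M-V/def2-TZVP can be put equal to the one at M06-2X/def2-TZVP, a rule that is off by 0.6 kcal/mol or less eight times out of ten; the lower member stays the lower in 298 of 319 pairs that can be ranked; for a single reaction energy the median shift is 2.8 kcal/mol: at least twice a difference's 0.3 kcal/mol; the counts compare one setting with the other and give no verdict on either level.

This pair: a change of 0.1 kcal/mol in the difference, within the 0.6 kcal/mol that covers eight pairs in ten; the ranking is the same both times: the methylthio member lies lower at M06-2X/def2-TZVP and at ωB97M-V/def2-TZVP.

How often such an estimate holds was counted on some computed cases of the class; for further cases it may hold less often.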